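Exam question: which bonds change in this step, how far have they come at the transition state, and what does the step cost in energy? In `CN(C)C(=O)[C@@:1]1([N+:6](=[O:4])[O-:7])CCCC[CH2:5]1>>CN(C)C(=O)[C:1]1=[CH:5]CCCC1.[N:6](=[O:4])[OH:7]`, H5-O7 has to form, and H5-C5 and C1-N6 have to break. As drawn, from left to right, this step is a five-centre loss of nitrous acid from a nitroalkane. The reactant holds a six-membered carbon ring. C1 in this ring carries the nitro group and the dimethylamide group, and its ring neighbour C5 carries H5. N6 of the nitro group bears O4 and O7, the oxygen that takes up H5. C5-C1 rises to a double bond in the product.

How long are the three bonds at the saddle point, and how far has each come? The reactant starts out with an H5-C5 distance of 1.10 Å at the reactant end of the path and a C1-N6 distance of 1.57 Å. The saddle point, with a single imaginary frequency of 1543i cm-1, has 1.25 Å for H5-O7 and 1.39 Å for H5-C5 and 2.21 Å for C1-N6 at the transition state. What moves in the imaginary mode? Of the stretching of the three forming and breaking bonds in the imaginary mode, C1-N6 makes up 0%, and of the stretching of the three forming and breaking bonds in the imaginary mode, H5-O7 makes up 49%. For the bond orders, the bond orders are of Wiberg's kind, in the IAO basis and the charges are IAO charges, at B3LYP-D3(BJ)/def2-SVP. How far has each bond travelled? H5-O7 has covered 61% of the way to its product bond order at the transition state, H5-C5 has covered 57% of the way to its product bond order, and C1-N6 has covered 71% of the way to its product bond order. What remains of the two breaking bonds? The bond order of H5-C5 at the transition state, 0.40, is larger than that of C1-N6, 0.24. Around the ring and the nitro group, the saddle point has a C5-C1 bond order of 1.38 at the transition state and an N6-O4 bond order of 1.70. Where does the saddle point lie between reactant and product? The three forming and breaking bonds have made 63% of their change in bond order on average, and the saddle point is late. What happens to the charge on N6 as C1-N6 stretches? N6 carries 0.55 e on N6 at the reactant end of the path and 0.31 e on N6 at the transition state.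

How high is the climb? Here what follows is electronic energy at ωB97M-V/def2-TZVP on geometries from B3LYP-D3(BJ)/def2-SVP in the gas phase, with each barrier counted from the reactant at its lowest located minimum, wherever nothing else is named. The calculation gives a 52.0 kcal/mol barrier at ωB97M-V/def2-TZVP//B3LYP-D3(BJ)/def2-SVP in the gas phase, in electronic energy, above the reactant at its lowest located minimum. And where does the step end? It ends at a reaction energy of 17.7 kcal/mol at ωB97M-V/def2-TZVP//B3LYP-D3(BJ)/def2-SVP in the gas phase, in electronic energy, between the separate, relaxed molecules of the two sides.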